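Student: How high is the barrier when `C#CC(C)(C)NC(C)=O` falls apart into `CC(C)=N` and `C#CC(C)=O`, and what does the transition state look like?

Tutor: Let us begin as a forecaster did who saw only the drawn structures. The forecaster pictured the alkynyl carbon sliding from the quaternary carbon across to the carbonyl carbon while the amide linkage gives way. It reasoned that a carbon group shifting through so small a cycle would have to be bound to two centres at once with poor overlap. The forecaster argued that the amide bond is strengthened by delocalisation of the nitrogen lone pair into the carbonyl group, and it thought that the bond to the quaternary carbon would be an ordinary strong single bond. The forecaster thought the two methyl groups should help the developing imine carbon, and it judged the alkynyl group to be a good migrating group. In the forecaster's view neither help would remove the basic cost, so the barrier was expected to lie above what pericyclic reactions usually ask. The forecaster assumed that the step costs energy overall, and it inferred that the transition state should therefore be late. On that reasoning the new carbon-carbon contact was expected to be already fairly short there, and the amide bond was expected to be stretched noticeably beyond its normal length.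

Now read the structures with their labels: `C#[C:9][C:5](C)(C)[NH:7][C:3](C)=O>>C[C:5](C)=[NH:7].C#[C:9][C:3](C)=O`. C9 is the alkynyl carbon attached to C5, which carries the two methyl groups and N7. N7 is joined to the carbonyl carbon C3. In the products C9 sits on C3, so C3-C9 forms, C5-C9 breaks and N7-C3 breaks. C5-N7 rises to a double bond. The reacting atoms C9, C5, N7 and C3 form a ring of four atoms at the transition state.

Take the geometry next, starting with the new bond. The optimised saddle point has C3-C9 measuring 1.82 Å at the transition state, to be set beside C3-C9 measuring 1.46 Å at the product end of the path. On this distance, the blind forecast of 2.05 Å for C3-C9 at the transition state came out 0.23 Å too long.

The amide bond is the second distance to ask about. It starts with N7-C3 measuring 1.38 Å at the reactant end of the path, and the saddle point shows N7-C3 measuring 1.63 Å at the transition state. The forecast of 1.85 Å for N7-C3 came out 0.22 Å too long.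

The third bond is the one that lets the alkynyl group go. The calculation finds C5-C9 measuring 1.48 Å at the reactant end of the path and then C5-C9 measuring 2.08 Å at the transition state.

How far has each bond come? A word on conventions: charges are IAO charges and bond orders are Wiberg bond orders in the IAO basis. Counted that way, C3-C9 stands at 54% of its change in bond order at the transition state, and C5-C9 stands at 69% of its change in bond order. For the amide bond, N7-C3 stands at 42% of its change in bond order. The bond that turns into the imine linkage shows a bond order of 1.28 for C5-N7. Over the whole set, on average the three forming and breaking bonds stand at 55% of their change in bond order. As for where the saddle point lies on the path, the blind forecast that the transition state would be late does not hold: the transition state is central.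

The charges tell how the migrating carbon and its old partner look on the way. The migrating carbon carries a charge of -0.04 e on C9 at the reactant end of the path and a charge of -0.20 e on C9 at the transition state. Its old partner carries a charge of 0.14 e on C5 at the reactant end of the path and a charge of 0.30 e on C5 at the transition state.

That leaves your question about the height. For what comes now, energies are given in electronic energy at B3LYP-D3(BJ)/def2-SVP in the gas phase, unless something else is named, and a barrier is counted from the minimum at the reactant end of the path. Between the two ends the computed path has a reaction energy of 22.8 kcal/mol in electronic energy between the minima at the two ends of the path at B3LYP-D3(BJ)/def2-SVP in the gas phase. The climb to the four-membered saddle point comes out as a barrier of 79.5 kcal/mol in electronic energy above the minimum at the reactant end of the path at B3LYP-D3(BJ)/def2-SVP in the gas phase. Set against that number, the blind forecast of 62.0 kcal/mol for the barrier in electronic energy above the minimum at the reactant end of the path at B3LYP-D3(BJ)/def2-SVP in the gas phase came out 17.5 kcal/mol too low.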